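I start with what is drawn. The reactant is `[H]/N=C(\N)OC=O`, with labels `[H]/N=[C:2](/[O:5][CH:6]=[O:4])[NH2:9]`. C2 carries three neighbours: an imino nitrogen, the amino nitrogen N9 and the oxygen O5. O5 links C2 to the formyl carbon C6. C6 holds the hydrogen H6 and the carbonyl oxygen O4.

Now the products: `[C-:6]#[O+:4]`, `N=[C:2]=[O:5]` and `[NH3:9]`. One molecule gives three fragments. I list what must happen. C6-H6 breaks. C6-O5 breaks. C2-N9 breaks. N9-H6 forms. Three bonds go, one new bond comes. The reacting atoms H6, C6, O5, C2 and N9 close a ring of five atoms at the transition state.

What would one expect from the structures alone? The forecaster reasoned that a hydrogen shift through a five-membered ring would be tight. It reasoned that the formyl carbon-hydrogen bond would be costly to break. With three bonds breaking against one forming, the forecaster expected a demanding climb. The forecaster assumed products lying above the reactant, so it expected a late transition state. On the sequence, the forecaster thought that the hydrogen would leave C6 before it became bound to N9, since the nitrogen lone pair should engage only once C2-N9 had begun to loosen. The forecaster pictured the carbon-oxygen cleavage and the hydrogen transfer happening near the top, while the rupture at C2-N9 should finish on the descent. From that it expected a path in two stages through one transition state.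

I fix my conventions. On energies, barriers are counted from the minimum at the reactant end of the path; unless something else is named they are given in electronic energy, in the gas phase, at B3LYP-D3(BJ)/def2-SVP. On bonds, by bond order is meant the Wiberg bond order in the IAO basis, by charge the IAO charge.

Where does the top of the path lie? In the calculation, the transition state comes at 33% of the stretch of the path in which the bonds change. I look at the hydrogen between C6 and N9 there, and at the two bonds on either side of O5 and C2. The calculation finds that at 33% of the stretch of the path in which the bonds change the electronic energy at B3LYP-D3(BJ)/def2-SVP in the gas phase is 49.3 kcal/mol above the minimum at the reactant end of the path, with N9-H6 at 1.28 Å (bond order 0.45), C6-H6 at 1.40 Å (0.46), C2-N9 at 1.54 Å (0.82), C6-O5 at 1.83 Å (0.48).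

How high is that, stated as a barrier? The calculation gives a 49.3 kcal/mol barrier in electronic energy above the minimum at the reactant end of the path at B3LYP-D3(BJ)/def2-SVP in the gas phase. Beside it, with the second functional, the calculation gives a 48.8 kcal/mol barrier in electronic energy above the minimum at the reactant end of the path at ωB97M-V/def2-TZVP//B3LYP-D3(BJ)/def2-SVP in the gas phase. On the height: the blind forecast of 55.0 kcal/mol for the barrier in electronic energy above the minimum at the reactant end of the path at B3LYP-D3(BJ)/def2-SVP in the gas phase came out 5.7 kcal/mol too high. On the position of the top: the blind forecast that the transition state would be late does not hold: judged by how far the bond changes have come, the transition state is central.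

Do the bonds change as a group or in sequence? For the hydrogen and the amino nitrogen the calculation finds that along the path N9-H6 changes before C2-N9. For the oxygen side, along the path C2-N9 lags behind C6-O5. For the cleavage at O5 and the new bond to nitrogen, along the path C6-O5 and N9-H6 change together. On the two bonds to H6: the blind forecast that C6-H6 would change before N9-H6 along the path stays open: the calculation does not settle it. On the number of stages: the forecast that the path would run in two stages does not hold: along the path the bonds change in one stage.

What is left to look at? The end of the stretch, where I check the separation of the three fragments, above all the distance between C2 and N9. The calculation finds that at 100% of the stretch of the path in which the bonds change the electronic energy at B3LYP-D3(BJ)/def2-SVP in the gas phase is 18.3 kcal/mol above the minimum at the reactant end of the path, with N9-H6 at 1.02 Å (bond order 0.89), C6-H6 at 2.18 Å (0.04), C2-N9 at 2.30 Å (0.12), C6-O5 at 2.49 Å (0.04).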